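`C1CC[CH:9]=[N+:2]([O-:4])C1.C[N:5]=[CH2:3]`

The labels C9, N2, O4, C3 and N5 mark the atoms whose bonds have to be made and broken in `C1CC[CH:9]=[N+:2]([O-:4])C1.C[N:5]=[CH2:3]>>C[N:5]1[O:4][N:2]2CCCC[C@H:9]2[CH2:3]1`. As drawn, from left to right, this step is a 1,3-dipolar cycloaddition of a nitrone to an imine. This way round is one of two ways in which these two partners could add; calculation alone does not settle which way such partners take in an experiment. On the left stands the nitrone `[O-:4][N+:2]1=[CH:9]CCCC1`, a six-membered ring of N2, C9 and four methylene carbons. N2 carries O4 and a formal positive charge, O4 carries a formal negative charge, and C9, bearing one hydrogen, is double-bonded to N2. Its partner is the imine `[CH2:3]=[N:5]C`, in which the methylene end C3 is double-bonded to N5 and N5 bears a methyl group. On the right stands a single bicyclic molecule, `C[N:5]1[CH2:3][C@@H:9]2CCCC[N:2]2[O:4]1`, with no formal charges. Two bonds form: C9-C3 joins the carbon of the nitrone to the carbon of the imine, and O4-N5 joins the oxygen of the nitrone to the nitrogen of the imine. C9-N2 drops to a single bond, and C3-N5 drops to a single bond. The atoms O4, N2, C9, C3 and N5 make up a five-membered ring, which shares the C9-N2 bond with the six-membered ring. In the new ring O4 lies between the two nitrogens, and C3 is a methylene group between C9 and N5. C9 is a stereocentre in the product, with the configuration drawn. Reaction energies are differences between the separate, relaxed molecules of the two sides; the comparison is of electronic energies in the gas phase; both levels are run on one set of geometries, from B3LYP-D3(BJ)/def2-SVP. From B3LYP/def2-SVP to B3LYP-D3(BJ)/def2-SVP this step's reaction energy goes from 6.7 kcal/mol to 0.8 kcal/mol; the shift is -5.9 kcal/mol. Within the class, over 73 counted steps, shifts run from -8.5 kcal/mol to -6.2 kcal/mol in eight cases of ten, with a median of -7.5 kcal/mol; this step is not among those counted; it lies over that span. On a further step of the class, the estimate of the reaction energy at B3LYP-D3(BJ)/def2-SVP is the value at B3LYP/def2-SVP less 7.5 kcal/mol, give or take 1.3 kcal/mol, as far as that span reaches from the median; it is the shift's spread that the margin measures: how near either level comes to the true value is another matter. On this step: 6.7 kcal/mol less 7.5 kcal/mol gives -0.8 kcal/mol, against 0.8 kcal/mol at B3LYP-D3(BJ)/def2-SVP; the difference, 1.6 kcal/mol, is outside the margin.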